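`Fc1c(F)c(F)c([C:4]#[N+:5][CH2-:9])c(F)c1F.CN(C)C(=O)[C:1]#[N:7]`

Bonds to make: C4-C1 and C9-N7; bonds to break outright: none. The drawing: `Fc1c(F)c(F)c([C:4]#[N+:5][CH2-:9])c(F)c1F.CN(C)C(=O)[C:1]#[N:7]>>CN(C)C(=O)[C:1]1=[N:7][CH2:9][N:5]=[C:4]1c1c(F)c(F)c(F)c(F)c1F`. As drawn, from left to right, this step is a 1,3-dipolar cycloaddition of a nitrile ylide to a cyano group.

Left-hand molecule with C4: the nitrile ylide. A pentafluorophenyl ring sits on C4, C4 is triple-bonded to N5, N5 carries the formal plus charge, and N5 is singly bonded to C9, a methylene end with the formal minus charge. Its partner is neutral: a cyano group, C1 triple-bonded to N7, with C1 attached to the carbonyl carbon of a dimethylamide group. N7 is the terminal atom of that molecule.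

The product is one neutral molecule, built around a five-membered ring of C1, N7, C9, N5 and C4: three carbons and two nitrogens. N5 and C9 carry no formal charge in it. C4-C1 is the new carbon-carbon bond; it joins the carbon bearing the pentafluorophenyl ring to the carbon bearing the amide carbonyl. C9-N7 is the new carbon-nitrogen bond, and it places C9, a methylene carbon with its two hydrogens, between N5 and N7. On the product side, C1-N7 is a double bond where the cyano group had a triple bond. The ylide's carbon-nitrogen triple bond likewise appears as a double bond in the ring.

Each reaction energy is taken between the separate, relaxed molecules of the two sides; electronic energies in the gas phase are used throughout; both levels are run on one set of geometries, from B3LYP-D3(BJ)/def2-SVP. From B3LYP-D3(BJ)/def2-SVP to B3LYP-D3(BJ)/def2-TZVP this step's reaction energy goes from -64.7 kcal/mol to -58.6 kcal/mol; that is a shift of +6.1 kcal/mol. In this class, with 54 steps counted, the shift has its median at +6.1 kcal/mol; +5.5 kcal/mol to +6.6 kcal/mol holds eight of ten; this step is among those counted and lies inside that span. As to a further step of the class, add 6.1 kcal/mol to the value at B3LYP-D3(BJ)/def2-SVP, and the result estimates that step's reaction energy at B3LYP-D3(BJ)/def2-TZVP; 0.6 kcal/mol is the margin (how far that span reaches from its median); what the margin covers is the shift's spread among the counted steps, not the error of either level. Worked on this step, -64.7 kcal/mol plus 6.1 kcal/mol makes -58.6 kcal/mol: the value at B3LYP-D3(BJ)/def2-TZVP, to the tenth; if the 6.1 kcal/mol is left out, the gap comes to 6.1 kcal/mol. On the same geometries the more reliable ωB97M-V/def2-TZVP gives this step a reaction energy of -68.4 kcal/mol.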